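In `O(c1ccc(cc1)F)c1ccc(cc1)-c1nc(-c2cn[c:6]([O-:9])c(c2)N)on1.C[CH2:2][Br:1]>>C[CH2:2][O:9][c:6]1ncc(cc1N)-c1onc(n1)-c1ccc(Oc2ccc(cc2)F)cc1.[Br-:1]`, the oxygen O9 bears the formal negative charge and is bonded to C6 of a pyridine ring. C6 is flanked by the ring nitrogen and by the ring carbon that carries the amino group. Elsewhere on the ring stands an oxadiazole ring, which bears a phenyl ring with a fluorophenoxy group. On the other partner, C2 is a methylene carbon that bears a methyl group and Br1. As drawn, O9-C2 forms and C2-Br1 breaks. The drawing shows an SN2 attack on an alkyl halide by an aryloxide.

The forecaster reasoned that the charge on O9 would spread into the pyridine ring and the oxadiazole ring. It reasoned that so delocalized an oxygen would be a weak nucleophile. The forecaster assumed that the methyl group on C2 would add to the barrier. A weak nucleophile at a primary carbon should give a barrier above those of localized anions. The forecaster expected a moderately exothermic step. It mistakenly reasoned that such a step should have a fairly central to slightly late transition state, whereas by Hammond's postulate an exothermic step leans early, and it expected C2-Br1 clearly stretched and O9-C2 well beyond its final length.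

The optimised structures have C2-Br1 at 1.98 Å in the path's first minimum and O9-C2 measuring 1.46 Å in the path's last minimum. For the forming and breaking bonds, the geometry gives 2.01 Å for O9-C2 and 2.50 Å for C2-Br1 in the transition state. The guess of 2.00 Å for O9-C2 lay 0.01 Å too short. Concerning the breaking bond, the forecast of 2.40 Å for C2-Br1 turned out 0.10 Å too short.

How far has each bond changed? Charges and Wiberg bond orders are from GFN2-xTB. The two reacting bonds stand at an O9-C2 bond order of 0.33 in the transition structure and a C2-Br1 bond order of 0.50. The bond that joins the oxygen to the ring stands at a C6-O9 bond order of 1.39. Which partner gives electrons? The substrate has given up charge at the transition state, and the bromoethane has taken up charge at the saddle point.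

How high is the step? The source of energies and coordinates is a neural network potential, OrbMol v2. Gas-phase electronic energy is meant, measured from the complex of both partners, where nothing else is named. The climb comes out as a barrier of 17.7 kcal/mol. The blind forecast of 17.0 kcal/mol for the barrier proved 0.7 kcal/mol too low. A single initial conformer underlies the barrier. The potential mimics ωB97M-V with def2-TZVPD.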